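Start with the two partners as drawn, `C/[N:9]=[N+:7](\C)[N-:4]C1CC1` and `C1C[CH:1]=[CH:6]O1`. One is a chain of three nitrogens, with a methyl group on N9, a methyl group on N7 and a cyclopropyl group on N4; N7 bears the formal plus charge and N4 the formal minus. The other is a five-membered ring with one oxygen in it. Its double bond is C1-C6, with C6 joined directly to the ring oxygen and C1 joined to a ring methylene. The whole step is drawn as `C/[N:9]=[N+:7](\C)[N-:4]C1CC1.C1C[CH:1]=[CH:6]O1>>C[N:9]1[N:7](C)[N:4](C2CC2)[C@@H:6]2OCC[C@H:1]12`.

The step drawn here, read from left to right, is a 1,3-dipolar cycloaddition of an azimine to an alkene.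

Two bonds form, N9-C1 and N4-C6, and a new five-membered ring closes. N9-N7 drops to a single bond, and C1-C6 drops to a single bond.

The forecaster reasoned that a dipole of three nitrogens would be only weakly stabilised by its delocalization. It expected the swap of the nitrogen-nitrogen pi bond and the carbon-carbon pi bond for two new carbon-nitrogen sigma bonds to run strongly downhill. From this one would expect a moderate electronic barrier and a clearly exothermic reaction.

How high is the climb? Barriers are counted from the separated molecules; unless something else is named they are given in electronic energy, in the gas phase, at ωB97M-V/def2-TZVP//B3LYP-D3(BJ)/def2-SVP. For the endo saddle point the calculation finds a 20.0 kcal/mol barrier in electronic energy above the separated molecules at ωB97M-V/def2-TZVP//B3LYP-D3(BJ)/def2-SVP in the gas phase. The blind forecast of 16.0 kcal/mol for the barrier in electronic energy above the separated molecules at ωB97M-V/def2-TZVP//B3LYP-D3(BJ)/def2-SVP in the gas phase lies 4.0 kcal/mol under the calculated value.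

That bare figure is one of several for the same saddle point. The next entry is a 21.3 kcal/mol barrier in electronic energy with zero-point energy above the separated molecules at ωB97M-V/def2-TZVP//B3LYP-D3(BJ)/def2-SVP in the gas phase. Enthalpy comes with a 20.5 kcal/mol barrier in enthalpy above the separated molecules at ωB97M-V/def2-TZVP//B3LYP-D3(BJ)/def2-SVP in the gas phase. Free energy brings a 35.1 kcal/mol barrier in free energy (harmonic, 1 atm) above the separated molecules at ωB97M-V/def2-TZVP//B3LYP-D3(BJ)/def2-SVP in the gas phase. A second treatment of the low modes gives a 35.2 kcal/mol barrier in free energy (low modes after Grimme, 1 atm) above the separated molecules at ωB97M-V/def2-TZVP//B3LYP-D3(BJ)/def2-SVP in the gas phase.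

The standard state of a free energy for dissolved molecules is the agreed concentration at which each species is taken to be present. On that footing the two free energies are a 33.2 kcal/mol barrier in free energy (harmonic, 1 M) above the separated molecules at ωB97M-V/def2-TZVP//B3LYP-D3(BJ)/def2-SVP in the gas phase and a 33.3 kcal/mol barrier in free energy (low modes after Grimme, 1 M) above the separated molecules at ωB97M-V/def2-TZVP//B3LYP-D3(BJ)/def2-SVP in the gas phase.

Now for the same structures at other levels. With the saddle point and the minima on both sides kept as optimised at B3LYP-D3(BJ)/def2-SVP, the barrier in electronic energy above the separated molecules in the gas phase comes to 14.3 kcal/mol at B3LYP-D3(BJ)/def2-SVP, 19.3 kcal/mol at B3LYP-D3(BJ)/def2-TZVP, 20.8 kcal/mol at M06-2X/def2-TZVP, 17.9 kcal/mol at PBE0-D3(BJ)/def2-TZVP and 20.0 kcal/mol at ωB97M-V/def2-TZVP. Set against B3LYP-D3(BJ)/def2-SVP, B3LYP-D3(BJ)/def2-TZVP//B3LYP-D3(BJ)/def2-SVP raises the barrier, counted from the separated molecules, by 5.0 kcal/mol, both in electronic energy in the gas phase. In the same way, set against B3LYP-D3(BJ)/def2-SVP, M06-2X/def2-TZVP//B3LYP-D3(BJ)/def2-SVP raises the barrier, counted from the separated molecules, by 6.5 kcal/mol, both in electronic energy in the gas phase. Likewise, set against B3LYP-D3(BJ)/def2-SVP, PBE0-D3(BJ)/def2-TZVP//B3LYP-D3(BJ)/def2-SVP raises the barrier, counted from the separated molecules, by 3.6 kcal/mol, both in electronic energy in the gas phase.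

Now for where the step leads. The path closes on a reaction energy of -23.6 kcal/mol in electronic energy between the minima at the two ends of the path at B3LYP-D3(BJ)/def2-SVP in the gas phase. The step also has a reaction energy of -28.7 kcal/mol in electronic energy between the minima at the two ends of the path at ωB97M-V/def2-TZVP//B3LYP-D3(BJ)/def2-SVP in the gas phase. The product side stands at a reaction energy of -41.4 kcal/mol in electronic energy between the separate, relaxed molecules of the two sides at ωB97M-V/def2-TZVP//B3LYP-D3(BJ)/def2-SVP in the gas phase. The blind forecast of -30.0 kcal/mol for the reaction energy in electronic energy between the separate, relaxed molecules of the two sides at ωB97M-V/def2-TZVP//B3LYP-D3(BJ)/def2-SVP in the gas phase lies 11.4 kcal/mol over the calculated value.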